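Start with what the forecaster could see, and with what it could not. It saw the structures and the bonds that change, and it saw no number from any calculation. Here is the reaction as it saw it: `C/[CH:8]=[CH:5]/[CH:1]=[CH:4]/Cl.COCC[CH:9]=[O:3]>>COCC[C@H:9]1[C@@H:4](Cl)[CH:1]=[CH:5][C@@H:8](C)[O:3]1`. As drawn, from left to right, this step is a hetero-Diels-Alder reaction of a diene with a heterodienophile. To fix the names, partner A is `C/[CH:8]=[CH:5]/[CH:1]=[CH:4]/Cl`, which bears C1, C4, C5 and C8, and partner B is `COCC[CH:9]=[O:3]`, which bears O3 and C9.

What can you read off the drawing? C4 carries the chlorine and C8 carries the methyl group. C9 is the carbonyl carbon of partner B, and O3 is its oxygen. Two bonds form, C4-C9 and C8-O3. C4-C1 and C5-C8 drop to single bonds, C1-C5 rises to a double bond, and C9-O3 drops to a single bond. The product is a six-membered ring with one oxygen in it.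

What could someone make of this with no computer at hand? The forecaster reasoned that the carbonyl would be polarised, with C9 as its electrophilic end and O3 as its nucleophilic end. It reasoned that the methyl group would make C8 the better donor terminus, which is probably mistaken, as a methyl group there usually favours the far terminus, C4, as the donor. The forecaster pictured charge building at C8 as the carbon-carbon bond ran ahead. C4-C9 should then be well advanced at the transition state. C8-O3 should lag considerably. The forecaster thought the oxygen would close on C8 only once charge had developed there.

How high would the barrier be? The forecaster reasoned that an ordinary aliphatic aldehyde would be a poor dienophile and that the diene would be only modestly activated. It judged the height of the barrier from those two points. And where would the transition state sit? The forecaster concluded that it would lie midway along the path because the carbon-oxygen bond would still be loose and the reaction only moderately exothermic.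

Now turn to the calculation. The frontier orbitals of the two molecules pair up in two ways, and the gap from the HOMO of partner B to the LUMO of partner A at B3LYP-D3(BJ)/def2-SVP, 5.8 eV, is larger than the gap from the HOMO of partner A to the LUMO of partner B at B3LYP-D3(BJ)/def2-SVP, 5.4 eV. For the energies, unless something else is named, an energy here is an electronic energy at ωB97M-V/def2-TZVP on geometries from B3LYP-D3(BJ)/def2-SVP in the gas phase and a barrier is counted from the separated molecules.

How high is the climb, then? The calculation gives a barrier of 23.8 kcal/mol above the separated molecules, in electronic energy at ωB97M-V/def2-TZVP//B3LYP-D3(BJ)/def2-SVP in the gas phase. The blind forecast of 26.0 kcal/mol for the barrier in electronic energy above the separated molecules at ωB97M-V/def2-TZVP//B3LYP-D3(BJ)/def2-SVP in the gas phase was 2.2 kcal/mol too high. And the overall balance of the step? Next comes a reaction energy of -29.7 kcal/mol between the separate, relaxed molecules of the two sides, in electronic energy at ωB97M-V/def2-TZVP//B3LYP-D3(BJ)/def2-SVP in the gas phase. Along the path the bonds change in one stage.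

What does the saddle point look like? It is endo, and the reacting atoms form a ring of six atoms. Its vibrations include a single imaginary frequency of 540i cm-1.

How long are the forming bonds? For the carbon-carbon bond, the optimised structures have C4-C9 measuring 1.54 Å at the product end of the path and C4-C9 measuring 2.04 Å at the transition state. The forecast of 2.05 Å for C4-C9 was 0.01 Å too long, which counts as a hit. The carbon-oxygen bond shows C8-O3 measuring 1.43 Å at the product end of the path and C8-O3 measuring 2.02 Å at the transition state. The forecast of 2.50 Å for C8-O3 was 0.48 Å too long.

How far have the bonds come? Here by bond order is meant the Wiberg bond order in the IAO basis, by charge the IAO charge, at B3LYP-D3(BJ)/def2-SVP. In the saddle-point structure you find C4-C9 with a bond order of 0.46 at the transition state and C8-O3 with a bond order of 0.35. Along the old chain of partner A you read C1-C5 with a bond order of 1.45, C4-C1 with a bond order of 1.36 and C5-C8 with a bond order of 1.41. The carbonyl of partner B stands at C9-O3 with a bond order of 1.42. C4-C9 has made 47% of its change in bond order, and C8-O3 has made 36% of its change in bond order. The two forming bonds have made 42% of their change in bond order on average. As for the place of the saddle point along the path, the blind forecast that the transition state would be central holds: the transition state is central.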